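Look at the two molecules as drawn before you think about any energy. The diene `ClC1=CC=CC1` is a five-membered ring; with labels it reads `Cl[C:3]1=[CH:8][CH:1]=[CH:7]C1`. A chlorine sits on C3, one end of the diene unit, while C7, the other end, carries only hydrogen. The partner `O=C/[CH:6]=[CH:9]/Cl` has an aldehyde group on C6 and a chlorine on C9. Which bonds must change to reach `O=C[C@H:6]1[C@H:7]2C[C@:3](Cl)([CH:8]=[CH:1]2)[C@@H:9]1Cl`? C3-C9 forms and C7-C6 forms. C8-C1 rises to a double bond, while C3-C8, C1-C7 and C9-C6 each drop to a single bond. At the saddle point the reacting atoms form a ring of six atoms, and the approach is exo.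

How high is the barrier, then? And what do you mean when you say "the barrier"? You need a convention: unless something else is named, an energy here is an electronic energy at ωB97M-V/def2-TZVP on geometries from B3LYP-D3(BJ)/def2-SVP in the gas phase, and a barrier is counted from the separated molecules. For this step the calculation gives a 14.9 kcal/mol barrier in electronic energy above the separated molecules at ωB97M-V/def2-TZVP//B3LYP-D3(BJ)/def2-SVP in the gas phase.

Now go through the kinds of energy in turn. With vibrations in their ground states counted, you have a 16.7 kcal/mol barrier in electronic energy with zero-point energy above the separated molecules at ωB97M-V/def2-TZVP//B3LYP-D3(BJ)/def2-SVP in the gas phase. Next comes a 15.8 kcal/mol barrier in enthalpy above the separated molecules at ωB97M-V/def2-TZVP//B3LYP-D3(BJ)/def2-SVP in the gas phase. What about free energy? Here the same saddle point shows a 30.3 kcal/mol barrier in free energy (harmonic, 1 atm) above the separated molecules at ωB97M-V/def2-TZVP//B3LYP-D3(BJ)/def2-SVP in the gas phase. As for the size of that change, going from electronic energy to free energy (harmonic, 1 atm) at B3LYP-D3(BJ)/def2-SVP in the gas phase raises the barrier, counted from the separated molecules, by 15.5 kcal/mol.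

What is the treatment of low modes after Grimme? Each vibration's entropy is placed between that of a harmonic oscillator and that of a free rotor, closer to the rotor the softer the vibration is, while zero-point energy and enthalpy stay harmonic. Treated this way, the step has a 30.6 kcal/mol barrier in free energy (low modes after Grimme, 1 atm) above the separated molecules at ωB97M-V/def2-TZVP//B3LYP-D3(BJ)/def2-SVP in the gas phase.

Keep the geometries and change only the level. Side by side, on the geometries optimised at B3LYP-D3(BJ)/def2-SVP, the saddle point's and those of the minima on both sides, the barrier in electronic energy above the separated molecules in the gas phase comes to 8.4 kcal/mol at B3LYP-D3(BJ)/def2-SVP, 10.7 kcal/mol at M06-2X/6-31G(d), 18.4 kcal/mol at ωB97X-D/def2-TZVP and 14.9 kcal/mol at ωB97M-V/def2-TZVP. Against the geometry's own level, in electronic energy in the gas phase, the change from B3LYP-D3(BJ)/def2-SVP to M06-2X/6-31G(d)//B3LYP-D3(BJ)/def2-SVP raises the barrier, counted from the separated molecules, by 2.3 kcal/mol. Likewise, in electronic energy in the gas phase, the change from B3LYP-D3(BJ)/def2-SVP to ωB97X-D/def2-TZVP//B3LYP-D3(BJ)/def2-SVP raises the barrier, counted from the separated molecules, by 10.0 kcal/mol.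

One choice remains, the standard state. With it changed, the computed value is a 28.7 kcal/mol barrier in free energy (low modes after Grimme, 1 M) above the separated molecules at ωB97M-V/def2-TZVP//B3LYP-D3(BJ)/def2-SVP in the gas phase.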